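What sits on the reacting carbon? In `CC(C)(C)C[C@@:1]1([Cl:7])[N:2]=[N:4]1>>CC(C)(C)C[C:1][Cl:7].[N:2]#[N:4]`, C1 carries a chlorine atom, Cl7, and a methylene group that bears a tert-butyl group, and its other two bonds run to the nitrogen atoms N2 and N4.

The step drawn here, read from left to right, is a loss of dinitrogen from a diazirine to a carbene.

What does the reactant hold besides those groups? Its ring has three atoms, C1, N2 and N4, and N2 and N4 are joined to each other by a double bond. Neither nitrogen carries any other group, and C1 has no hydrogen atom. All four bonds at C1 are drawn single. The tert-butyl group stands one carbon away from the ring, on the methylene carbon, which also carries two hydrogen atoms.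

Which bonds change? Two bonds break, C1-N2 and C1-N4, and these are the two links between the nitrogen atoms and the carbon skeleton. No bond forms between atoms that were apart. N2-N4 rises to a triple bond, and N2 and N4 leave as the separate molecule `N#N`.

What becomes of the chlorine? Cl7 stays on C1, and the link between them is drawn as a single bond on both sides of the arrow. The methylene group and the tert-butyl group keep all their bonds as drawn.

What is new in the carbon fragment? The ring is gone. In `CC(C)(C)C[C:1][Cl:7]`, C1 bears two bonds, one to the methylene carbon and one to Cl7.

The geometries come from B3LYP-D3(BJ)/def2-SVP; the barriers, electronic energies in the gas phase, count from the reactant at its lowest located minimum.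

This step's barrier reads 35.1 kcal/mol at B3LYP/def2-SVP and 35.2 kcal/mol at B3LYP-D3(BJ)/def2-SVP, a move by +0.1 kcal/mol.

Among the 53 steps of its class computed alike the median move is -0.3 kcal/mol; between -0.9 kcal/mol and +0.6 kcal/mol lie eight of ten: this step lies inside that span.

A small median move, -0.3 kcal/mol: what counts on a next step of this class computed alike is the allowance, 0.9 kcal/mol around the barrier at B3LYP/def2-SVP with the median added: it held in eight of ten or more of these steps.

On this step itself 35.1 kcal/mol with the median added gives 34.8 kcal/mol, 0.4 kcal/mol from the 35.2 kcal/mol at B3LYP-D3(BJ)/def2-SVP: within that allowance; without the median added the miss is 0.1 kcal/mol; this step is one of the 53 steps counted.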